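On seeing `C[C:9](=O)[O:5][C@@H:1](C)[C@H:6](N)O` next to the products `C[CH:1]=[O:5]` and `C[C:9](=O)[C@H:6](N)O`, the forecaster thought of an acyl group handed from oxygen to carbon while an aldehyde is lost. The drawn structures show what has to change. In the reactant the acyl carbon C9 is bonded to the ester oxygen O5. O5 is bonded to C1, which carries a methyl group. C1 is bonded to C6, which carries an amino group and a hydroxyl group. In the products C9 sits on C6, and C1 and O5 make up the carbonyl group of the aldehyde. Thus C6-C9 forms, C6-C1 breaks, C9-O5 breaks, and C1-O5 rises to a double bond. The four atoms C9, O5, C1 and C6 are the reacting atoms.

The forecaster reasoned that an exchange of single bonds among four centres in a neutral closed-shell molecule should be electronically unfavourable. A high barrier was therefore expected. Two features were expected to take something off it. The forecaster argued that the amino and hydroxyl groups on C6 could stabilise positive or radical character at that carbon as its bond to C1 stretches. The forecaster also argued that the acyl carbon could accept the incoming C6 through an empty orbital of its carbonyl group, and that this should be easier than the migration of a saturated carbon. For the geometry, the forecaster reasoned that the small ring would keep C6 and C9 fairly close, so that the forming bond should be rather short for a partial bond. The ester bond from C9 to O5 was expected to be clearly stretched beyond its length in the reactant. The forecaster judged that a reaction costing energy, with both breaking bonds expected to be much elongated, should have a late transition state.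

The saddle point and the energies are the RGD1 data set's: electronic energies at B3LYP-D3/TZVP in the gas phase, each side as the set optimised it, each molecule on its own. The set assigned the saddle point to this reaction with a trained classifier and reports no path followed from it at a DFT level. Bond orders (Wiberg, IAO basis) and IAO charges are ours, at B3LYP-D3(BJ)/def2-SVP on the set's geometries.

The geometry comes before the energies, and the ring of four reacting atoms is taken bond by bond. For the forming bond, the optimised saddle point has C6-C9 measuring 2.12 Å at the transition state. On that distance, the forecast of 2.00 Å for C6-C9 came out 0.12 Å too short, which counts as a hit. The ester bond is next, and the same structure has C9-O5 measuring 1.65 Å. The forecast of 1.85 Å for C9-O5 came out 0.20 Å too long. The remaining breaking bond appears with C6-C1 measuring 2.42 Å and a bond order of 0.26 for C6-C1. The bond that becomes the aldehyde carbonyl shows a bond order of 1.29 for C1-O5.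

How far has each bond come at the saddle point? The bond orders give a share for each of the three: C6-C9 has made 40% of its change in bond order, C6-C1 has made 72% of its change in bond order, and C9-O5 has made 49% of its change in bond order. Two comparisons can be read from these shares: at the transition state, C6-C1 is further along than C6-C9, and at the transition state, C9-O5 is less advanced than C6-C1. As a single figure for the ring, on average the three forming and breaking bonds stand at 54% of their change in bond order at the transition state. Where the transition state stands between the two sides is then decided: the blind forecast that the transition state would be late does not hold: the saddle point is central.

The energies close the account. For the two products against the reactant, the calculation finds a 24.0 kcal/mol reaction energy. The back reaction has a 63.0 kcal/mol reverse barrier above the separate products. In the forward direction the saddle point stands as an 87.0 kcal/mol barrier above the reactant. Against this height, the blind forecast of 80.0 kcal/mol for the barrier came out 7.0 kcal/mol too low.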